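`[N-:4]=[N+:3]=[O:7].C[C:9]#[C:6]c1ccoc1`

Two bonds to make, O7-C9 and N4-C6, both new on the product side of `[N-:4]=[N+:3]=[O:7].C[C:9]#[C:6]c1ccoc1>>C[c:9]1[o:7][n:3][n:4][c:6]1-c1ccoc1`. As drawn, from left to right, this step is a 1,3-dipolar cycloaddition of nitrous oxide to an alkyne.

Nitrous oxide is a chain of three atoms with N3 in the middle, drawn with a double bond to N4 on one side and a double bond to O7 on the other. Formal charges: negative on N4, positive on N3. The alkyne partner has its triple bond between C9 and C6. C9 carries a methyl group. C6 carries a furan ring, attached through a ring carbon with no bond of its own to the ring oxygen.

Product side: one neutral molecule, built on a new aromatic ring of five atoms, linked O7, N3, N4, C6, C9 and back to O7. Note the pairing: oxygen goes to the methyl-bearing carbon, the terminal nitrogen to the furan-bearing carbon. Nothing is gone outright here, and no atom leaves its partner. What's lost is bond multiplicity: O7-N3 drops to a single bond, and C9-C6 is a triple bond no longer, now a bond of the new ring.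

The two levels differ in how the energy is computed, not in the structures: the geometries are those of B3LYP-D3(BJ)/def2-SVP; reaction energies are differences between the separate, relaxed molecules of the two sides; the comparison is of electronic energies in the gas phase. This step's reaction energy reads -41.5 kcal/mol at M06-2X/def2-TZVP and -45.4 kcal/mol at ωB97M-V/def2-TZVP; that is a shift of -3.9 kcal/mol. Over 119 counted steps of this class, the median shift is -3.3 kcal/mol and eight of ten fall between -3.9 kcal/mol and -3.0 kcal/mol; this step, one of those counted, lies at the lower end of that span. As to a further step of the class, the estimate of the reaction energy at ωB97M-V/def2-TZVP is the value at M06-2X/def2-TZVP less 3.3 kcal/mol, with a margin of 0.6 kcal/mol, as far as that span reaches from the median; the margin is on the shift between the two levels alone, not on how accurate either level is. Worked on this step, -41.5 kcal/mol less 3.3 kcal/mol makes -44.8 kcal/mol; the value computed at ωB97M-V/def2-TZVP is -45.4 kcal/mol; the two values lie 0.6 kcal/mol apart, inside the margin; without the median shift the two values lie 3.9 kcal/mol apart.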